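Start with the groups at the two ends of the carbon chain in `C/[C:1]([CH:8]=[CH2:6])=[CH:4]/[CH:5]=[CH:11]\[CH3:7]>>C[C:1](=[CH:8]/[CH3:6])/[CH:4]=[CH:5]\[CH:11]=[CH2:7]`: a methyl carbon, C7, sits on C11 at one end, and a methylene end, C6, sits on C8 at the other. The step drawn here, read from left to right, is a [1,7]-sigmatropic hydrogen shift.

What is the reactant? You are looking at an open-chain triene with seven carbons in its main chain, running C6, C8, C1, C4, C5, C11, C7. Its three double bonds are C8-C6, C4-C1 and C11-C5, and the single bonds C1-C8 and C5-C4 stand between them.

What do the reacting atoms carry? C7 bears three hydrogens, one of them H7, and is held to the chain by the single bond C7-C11. C6 bears two hydrogens. C11 and C8, the neighbours of these two ends, each bear one hydrogen, and so do C4 and C5. One substituent stands on the chain: a methyl group on C1. You can count from C1 along the chain: it lies two bonds from C6 and four bonds from C7. The bond to that methyl group stays as drawn.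

Which bonds change? One bond breaks and one forms: H7-C7 breaks, and H7-C6 forms. Along the chain, C7-C11 rises to a double bond, C5-C4 rises to a double bond, and C1-C8 rises to a double bond. Meanwhile C11-C5 drops to a single bond, C4-C1 drops to a single bond, and C8-C6 drops to a single bond.

What is new in the product? C6 is now a methyl carbon holding the former H7, C7 is now a methylene end with two hydrogens, and the methyl group on C1 now stands on a carbon doubly bonded to C8.

Both barriers count from the reactant at its lowest located minimum, at B3LYP-D3(BJ)/def2-SVP, with geometries and harmonic frequencies of that level, as an ideal gas at 298.15 K and 1 atm; in this class one molecule passes through the saddle point. Added here are the changes in zero-point energy and thermal enthalpy and the entropy term, which is minus the temperature times the change in entropy. In electronic energy 24.3 kcal/mol, in free energy 23.0 kcal/mol: this reaction's correction comes to -1.3 kcal/mol. 333 reactions counted for the class: a median correction of -0.6 kcal/mol, four in five between -1.4 kcal/mol and 0.0 kcal/mol; here it lies inside that range. What to try on a further reaction of the class: take off 0.6 kcal/mol, allow a margin of 0.8 kcal/mol; at least four cases in five stayed inside that. What the median correction gives here, 23.7 kcal/mol, misses the computed 23.0 kcal/mol by 0.7 kcal/mol: inside the margin.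

How often such an estimate holds was counted on some computed cases of the class; for further cases it may hold less often.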